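`Cl[C:6][CH2:7]Cc1ccccc1`

The bonds to be made and broken join H7, C6 and C7 in the labelled reaction `Cl[C:6][CH2:7]Cc1ccccc1>>Cl/[CH:6]=[CH:7]\Cc1ccccc1`. The step drawn here, read from left to right, is a 1,2-shift of hydrogen in a singlet carbene. H7-C6 forms and H7-C7 breaks, and C7-C6 rises to a double bond. These are the three changes between the drawn structures; the carbon-chlorine bond, the bond from C7 to the methylene group beyond it and the phenyl ring appear unchanged on both sides. Both structures hold the same atoms, and no second molecule takes part in the step as drawn.

The reactant is a neutral molecule with an open chain of three carbons and a phenyl ring at one end. At the other end stands C6, drawn with two bonds only, one to chlorine and one to C7. It carries no hydrogen, and this divalent atom is the carbene carbon. C7 is the neighbouring carbon of the chain, a methylene carbon that bears H7, a second hydrogen, C6 and a second methylene group. That second methylene group links C7 to the six-membered phenyl ring, and the two together form a benzyl group on C7. H7 starts on C7 and ends on C6, the atom directly bonded to C7, so the hydrogen crosses a single carbon-carbon bond. In the product, C6 bears chlorine and the former H7, C7 bears one hydrogen and the benzyl group, and the new double bond is drawn with chlorine and the benzyl group cis to each other.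

The geometries come from B3LYP-D3(BJ)/def2-SVP; the barriers, electronic energies in the gas phase, count from the reactant at its lowest located minimum. From B3LYP-D3(BJ)/def2-SVP to ωB97M-V/def2-TZVP this step's barrier goes from 8.6 kcal/mol to 8.6 kcal/mol: by 0.0 kcal/mol. Its class, 117 steps computed alike, has a median of +0.8 kcal/mol for that change, with eight of ten from -0.7 kcal/mol to +2.2 kcal/mol: this step lies inside that span. A next step of this class computed alike: its barrier at B3LYP-D3(BJ)/def2-SVP plus the class's median, give or take 1.5 kcal/mol, is what to expect at ωB97M-V/def2-TZVP: it held in eight of ten or more of these steps. For this step too the sum came within the allowance: 9.4 kcal/mol, 0.8 kcal/mol from its barrier at ωB97M-V/def2-TZVP; with nothing added the two barriers lie 0.0 kcal/mol apart; this step is itself among the 117 steps counted.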